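Which groups sit on the reacting atoms? In `C[n:7]1[n:1][n:2][c:5](-c2ccc(F)o2)[n:9]1>>C[N-:7][N+:9]#[C:5]c1ccc(F)o1.[N:1]#[N:2]`, a methyl group stands on N7, and C5 carries a furan ring through the ring carbon next to its oxygen; fluorine sits on the other carbon next to that oxygen.

As drawn, from left to right, this step is a loss of dinitrogen from a 2-substituted tetrazole to a nitrile imine.

What is the ring on the left? It has five atoms, four nitrogens and one carbon: N7 is bonded to N1 and N9, N1 to N2, and C5 to N2 and N9. N1, N2 and N9 carry no group.

Which bonds are gone on the right? C5-N2 breaks and N7-N1 breaks, and these two bonds open the ring at two places. No new bond joins atoms that were apart on the left.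

What becomes of N1 and N2? They make up the second product `N#N`, dinitrogen, drawn with a triple bond between them.

What is the other product? N7, N9 and C5 make up an open chain in `C[N-:7][N+:9]#[C:5]c1ccc(F)o1`. N7 bears the methyl group and a formal negative charge; N9, bonded to N7, bears a formal positive charge; C5-N9 is drawn as a triple bond, and the furan ring stands on C5.

Reaction energies are differences between the separate, relaxed molecules of the two sides; all energies are electronic energies in the gas phase; both levels are run on one set of geometries, from B3LYP-D3(BJ)/def2-SVP.

The reaction energy of this step is 21.5 kcal/mol at M06-2X/def2-TZVP, 24.5 kcal/mol at ωB97M-V/def2-TZVP: a shift of +3.0 kcal/mol.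

Over 274 counted steps of this class, the median shift is +3.6 kcal/mol and eight of ten fall between +3.0 kcal/mol and +5.4 kcal/mol; this step is among those counted and lies at the lower end of that span.

As to a further step of the class, add 3.6 kcal/mol to its reaction energy at M06-2X/def2-TZVP to estimate the one at ωB97M-V/def2-TZVP, allowing 1.8 kcal/mol, as far as that span reaches from the median; the margin tells how well the one level can stand in for the other in this class, not how accurate either is.

This step by the rule: 21.5 kcal/mol plus 3.6 kcal/mol comes to 25.1 kcal/mol; the calculation at ωB97M-V/def2-TZVP has 24.5 kcal/mol; the difference, 0.6 kcal/mol, is inside the margin.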